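Let us put the step on the board: `CO[C:6](=[O:7])[N-:5][N+:3]#[C:1]c1ccoc1>>CO[c:6]1[o:7][c:1](-c2ccoc2)[n:3][n:5]1`. We start on the left side and read outward from the labelled atoms. C1 holds the furan ring through a single bond and is joined to N3 by a triple bond. N3 bears a formal plus charge, and its neighbour N5 bears a formal minus charge. N5 carries C6, the carbon of the alkoxycarbonyl group. C6 holds O7 by a double bond and also holds a methoxy group, so two oxygens sit on C6, and O7 is the one with a label. The chain of labelled atoms runs C1, N3, N5, C6, O7, so a bond between its two ends closes a ring. On the right side of the board the new ring has five atoms. The furan ring and the methoxy group carry no labels and appear there as substituents on that ring, and the right side shows no formal charges.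

The step drawn here, read from left to right, is a ring closure of an N-acyl nitrile imine to a 1,3,4-oxadiazole. The ring closes through the carbonyl oxygen of the alkoxycarbonyl group on nitrogen, not through that group's alkoxy oxygen.

The bond drawn as new is C1-O7. Beside it we keep N5-C6, C1-N3 and C6-O7 on the board: C1-N3 is drawn triple on the left, C6-O7 is drawn double on the left, and on the right each stands in the new ring.

Now we walk along the path. The setting, unless another is named: electronic energy, B3LYP-D3(BJ)/def2-SVP, the gas phase; a barrier is measured from the minimum at the reactant end of the path. The bond orders are of Wiberg's kind, in the IAO basis. We keep our eyes on C1 and O7, and C1-O7 is the bond to read. 26% into the stretch of the path in which the bonds change, the electronic energy at B3LYP-D3(BJ)/def2-SVP in the gas phase stands at 9.0 kcal/mol above the minimum at the reactant end of the path; C1-O7 is 2.30 Å long (bond order 0.18).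

Where does the transition state lie? The transition state comes at 34% of the stretch of the path in which the bonds change. How high does the path stand at that point? The calculation gives a barrier in electronic energy above the minimum at the reactant end of the path at B3LYP-D3(BJ)/def2-SVP in the gas phase that comes to 9.2 kcal/mol. Beside it stands a barrier in electronic energy above the minimum at the reactant end of the path at ωB97M-V/def2-TZVP//B3LYP-D3(BJ)/def2-SVP in the gas phase that comes to 6.4 kcal/mol.

How far has the bond change come at this transition state? Judged by how far the bond change has come at the transition state, 20% (under 40% early, over 60% late), the transition state is early; the per cent of the stretch says where it lies on the way, which is another measure. The path runs in one stage.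

At what point of the stretch does the new bond reach the middle of its change? C1-O7 has made half of its change by 62% of the stretch of the path in which the bonds change. We go on reading C1 and O7. 77% into the stretch of the path in which the bonds change, the electronic energy at B3LYP-D3(BJ)/def2-SVP in the gas phase stands at 1.7 kcal/mol below the minimum at the reactant end of the path; C1-O7 is 1.70 Å long (bond order 0.73).

The path goes on beyond the point at 77% of that stretch: the energy there is still 22.7 kcal/mol above the minimum at the product end of the path. For the step as a whole the calculation arrives at a -24.4 kcal/mol reaction energy in electronic energy between the minima at the two ends of the path at B3LYP-D3(BJ)/def2-SVP in the gas phase. This step's reaction energy is better taken from ωB97M-V/def2-TZVP, which on the same geometries gives -33.5 kcal/mol.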